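I read the bonds straight off the step: `C[C:1]([CH3:8])=[CH:5][C-:7](C)[N+:9]#[C:2]c1ccccc1>>C[C:1](=[CH2:8])/[CH:5]=[C:7](C)\[N:9]=[CH:2]\c1ccccc1`. H8-C2 forms. H8-C8 breaks. Both bonds involve the same hydrogen, H8.

Now I place the atoms. C8 is a methyl carbon on C1. C1 also carries a second methyl group and is double-bonded to C5. C5 is joined to C7. C7 carries a third methyl group and the formal minus charge, and it is bonded to N9. N9 carries the formal plus charge. C2 is bonded to N9 and bears the phenyl ring.

Now the product side. C8-C1 rises to a double bond. C5-C7 rises to a double bond. C1-C5 drops to a single bond. C2-N9 drops from a triple to a double bond. C2 now carries the former H8 beside the phenyl ring. The formal charges are gone.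

The step drawn here, read from left to right, is a [1,6] shift of hydrogen from a methyl group, cis to the dipole on the far carbon of the vinyl group, to the nitrile carbon of a C-vinyl nitrile ylide, giving a 2-azatriene.

I have the structures, and I need an energy. I put the questions plainly. How high is the saddle point between these two ends? From which starting point do I count it? How far does the number move when I change the level on the same geometries?

I fix my convention now: unless the sentence names something else, read every energy as electronic energy at ωB97M-V/def2-TZVP on geometries from B3LYP-D3(BJ)/def2-SVP in the gas phase and every barrier as measured from the reactant at its lowest located minimum.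

This step faces a barrier of 14.1 kcal/mol at ωB97M-V/def2-TZVP//B3LYP-D3(BJ)/def2-SVP in the gas phase, in electronic energy, above the reactant at its lowest located minimum.

Now the starting point. That count begins at the reactant's lowest minimum. The path from the saddle point has its own minimum at the reactant end, and I treat that minimum as a second starting point. Counted from there, the step has a barrier of 13.8 kcal/mol at ωB97M-V/def2-TZVP//B3LYP-D3(BJ)/def2-SVP in the gas phase, in electronic energy, above the minimum at the reactant end of the path.

Now the level. I hold the structures still and change only the method of the energy.

On the geometries optimised at B3LYP-D3(BJ)/def2-SVP, the saddle point's and those of the minima on both sides, the barrier in electronic energy above the reactant at its lowest located minimum in the gas phase comes to 10.4 kcal/mol at B3LYP-D3(BJ)/def2-SVP, 8.8 kcal/mol at PBE0-D3(BJ)/def2-SVP, 9.7 kcal/mol at PBE0-D3(BJ)/def2-TZVP, 13.5 kcal/mol at ωB97X-D/def2-TZVP and 14.1 kcal/mol at ωB97M-V/def2-TZVP.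

I take the shifts one at a time, each against the level of the geometry.

I begin with the same basis set: from B3LYP-D3(BJ)/def2-SVP to PBE0-D3(BJ)/def2-SVP//B3LYP-D3(BJ)/def2-SVP the barrier, counted from the reactant at its lowest located minimum, falls by 1.6 kcal/mol; both barriers are in electronic energy in the gas phase.

I stay with the same functional family for the next comparison: from B3LYP-D3(BJ)/def2-SVP to PBE0-D3(BJ)/def2-TZVP//B3LYP-D3(BJ)/def2-SVP the barrier, counted from the reactant at its lowest located minimum, moves by 0.7 kcal/mol: the two values count as about the same; both barriers are in electronic energy in the gas phase.

One comparison remains: from B3LYP-D3(BJ)/def2-SVP to ωB97X-D/def2-TZVP//B3LYP-D3(BJ)/def2-SVP the barrier, counted from the reactant at its lowest located minimum, rises by 3.1 kcal/mol; both barriers are in electronic energy in the gas phase.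

Now I go to the far end of the path, where the neutral chain `C=C(C)/C=C(C)\N=C\c1ccccc1` stands.

The step has a -19.6 kcal/mol reaction energy at B3LYP-D3(BJ)/def2-SVP in the gas phase, in electronic energy, between the minima at the two ends of the path.

The same path has a -24.7 kcal/mol reaction energy at ωB97M-V/def2-TZVP//B3LYP-D3(BJ)/def2-SVP in the gas phase, in electronic energy, between the minima at the two ends of the path.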